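`CC(=O)N(O)[C:7](C)=[O:6].[CH4:9]`

The carbonyl carbon C7 of `CC(=O)N(O)[C:7](C)=[O:6]` carries a methyl group and a nitrogen atom, and that nitrogen bears a hydroxyl group and a second acetyl group, while the oxygen O6 is double-bonded to C7 and carries nothing else. The partner `[CH4:9]` is methane: its carbon C9 bears four hydrogen atoms, H9 among them, and no other group. Written with labels on the reacting atoms, the step is `CC(=O)N(O)[C:7](C)=[O:6].[CH4:9]>>CC(=O)N(O)[C:7](C)([OH:6])[CH3:9]`. Steps of two public data sets, computed anew, with the same pattern of forming, breaking and order-changing bonds between the same elements make up its class. Both molecules are neutral, and the drawn structures carry no formal charge on any atom. Four atoms take part in the changes of bonding: C7 and O6 of one acetyl group, C9 and H9 of methane. The C9-H9 bond breaks, and H9 passes to O6, where the new bond O6-H9 forms. C9 attaches to C7 through the new bond C7-C9, and C7-O6 drops to a single bond, all in the same step. At the saddle point the reacting atoms C7, O6, H9 and C9 form a ring of four atoms. The nitrogen atom, its hydroxyl group and the second acetyl group stand beside this change and keep their bonds as drawn; the methyl group already on C7 keeps its place as well, and the three remaining hydrogen atoms stay on C9. The product `CC(=O)N(O)[C:7](C)([CH3:9])[OH:6]` has a new hydroxyl group on C7, made of O6 and H9, and a new methyl group on C7, built from C9. C7 now bears four single bonds, to two methyl groups, to that hydroxyl oxygen and to the nitrogen atom. Both barriers are electronic energies in the gas phase, counted from the separated molecules, on geometries from B3LYP-D3(BJ)/def2-SVP. -4.7 kcal/mol: by so much this step's barrier moves from B3LYP/def2-SVP, 85.0 kcal/mol, to B3LYP-D3(BJ)/def2-SVP, 80.3 kcal/mol. That move has a median of -4.8 kcal/mol in its class (89 steps computed alike) and runs from -6.6 kcal/mol to -3.8 kcal/mol in eight of ten: this step lies inside that span. In eight of ten or more of these steps the class's median, added to the barrier at B3LYP/def2-SVP, gave the barrier at B3LYP-D3(BJ)/def2-SVP to within 1.8 kcal/mol: on a next step of the class computed alike allow for that much. For this step too the sum came within the allowance: 80.2 kcal/mol, 0.1 kcal/mol from its barrier at B3LYP-D3(BJ)/def2-SVP; with nothing added the two barriers lie 4.7 kcal/mol apart; this step is itself among the 89 steps counted.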